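I begin with what the forecaster could see. It had the structures, the bonds that change, the level and the medium. It had no number from the calculation. Here is the step as drawn: `c1cc(F)ccc1[C@H](c1ccc2c([c:9]1[O-:4])CCC2)N1CCCCC1.C([CH2:3][Br:7])=C>>[CH2:3](C=C)[O:4][c:9]1c([C@H](N2CCCCC2)c2ccc(F)cc2)ccc2c1CCC2.[Br-:7]`. What happens here is an SN2 attack on an alkyl halide by an aryloxide.

I read the drawing. O4 carries the formal negative charge and is bonded to C9. C3 is the methylene carbon of the allyl bromide and holds Br7. O4-C3 forms and C3-Br7 breaks.

Now the forecaster's reasoning. The forecaster pictured the anion lying against the hydrogens of the allyl bromide. It assumed that this contact would stabilize the reactant side. The forecaster reasoned that the charge of the phenoxide would spread into its ring. It reasoned that this anion should be less reactive than an alkoxide. The groups beside the oxygen should hinder the approach only slightly. The forecaster argued that contacts in the reactant would be partly lost at the transition state, which should raise the barrier slightly. The vinyl group should help by overlapping with the orbital developing at C3. Bromide should leave well. The forecaster inferred a single value for the barrier from these reasons.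

For the geometry, the forecaster assumed a clearly exothermic step. It reasoned that the transition state should be early to central. It expected C3-Br7 to be stretched beyond its length in the reactant. It expected O4-C3 to remain long beside the ether bond of the product. It guessed a length for each of the two.

Now I turn to the calculation. Geometries and energies were produced by a neural network potential named OrbMol v2. Gas-phase electronic energy is meant, measured from the complex of both partners, save where noted.

How high is the step? The computation gives a barrier that comes to 13.5 kcal/mol. The blind guess of 11.0 kcal/mol for the barrier came out 2.5 kcal/mol too low. The barrier rests on a single initial conformer.

What do the bonds look like at the transition state? Charges and Wiberg bond orders are from GFN2-xTB. I read a bond order of 0.28 for O4-C3 at the saddle and a bond order of 0.48 for C3-Br7. The oxygen's bond to the ring carbon has a bond order of 1.29 for O4-C9.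

Then the charge. The substrate has given up charge at the transition state, and the allyl bromide has taken up charge at the saddle point.

I take the new bond to oxygen now. The product has O4-C3 of length 1.44 Å at the product end. The optimised saddle point shows O4-C3 of length 2.10 Å at the saddle. The guess of 2.05 Å for O4-C3 turned out 0.05 Å too short.

Then the bond to bromine. The reactant has C3-Br7 of length 1.97 Å at the path's start. The saddle point shows a C3-Br7 length of 2.42 Å at the transition state. The forecast of 2.32 Å for C3-Br7 ended up 0.10 Å too short. The potential was trained to match ωB97M-V/def2-TZVPD.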